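How high is the barrier in `C[N:7]=[N+:4]=[N-:9].C[C:2]#[C:1]c1cc(F)cc(F)c1>>C[n:7]1[n:4][n:9][c:1](-c2cc(F)cc(F)c2)[c:2]1C`, and how far have the two new bonds come at the top of it?

On sight of the structures the forecaster reasoned that both new bonds would form in one step. The step drawn here, read from left to right, is a 1,3-dipolar cycloaddition of an azide to an alkyne. Partner A is `C[N:7]=[N+:4]=[N-:9]`, which bears N4, N7 and N9, and partner B is `C[C:2]#[C:1]c1cc(F)cc(F)c1`, which bears C1 and C2.

Let us read the drawing slowly. N7 carries a methyl group, N4 stands in the middle of the nitrogen chain, and N9 is its open end. In partner B the triple bond joins C1 to C2: C2 carries a methyl group, and C1 carries a phenyl ring with two fluorines. Two bonds form, N7-C2 and N9-C1, and a ring of five atoms closes.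

Now let me give you the rest of the forecaster's reasoning from that same drawing. The forecaster reasoned that the two fluorines would pull the alkyne orbitals down and ease the climb slightly. It judged that an alkyne with substituents on both ends would be a sluggish partner. It thought that the methyl group on C2 would donate into the triple bond. The methyl group on N7 was thought to matter little. The forecaster inferred a firm figure for the barrier from this weighing.

For the lengths, the forecaster expected N9-C1 to be the longer of the two forming bonds, since the aryl ring should delay it. The forecaster reasoned that N7-C2 would be somewhat shorter despite the contact between the two methyl groups. Both distances should fall in the usual range for forming nitrogen-carbon bonds. The forecaster reasoned that a strongly exothermic ring closure would put the transition state before the product geometry. It concluded that the transition state would be central.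

Now let us go to the calculation and stand at the saddle point. The optimised structure has N7-C2 measuring 2.20 Å at the transition state. The forecast of 2.22 Å for N7-C2 was 0.02 Å too long, which counts as a hit. At the other reacting end, the saddle point has N9-C1 measuring 2.21 Å. The forecast of 2.30 Å for N9-C1 was 0.09 Å too long, which counts as a hit. Set the two side by side: N7-C2 at the transition state, 2.20 Å, and N9-C1, 2.21 Å, are about the same. For scale, turn to the product, where the finished ring has N7-C2 measuring 1.36 Å at the product end of the path and N9-C1 measuring 1.37 Å.

Lengths are one ruler, and bond orders are another. By bond order is meant the Wiberg bond order in the IAO basis, by charge the IAO charge, at B3LYP-D3(BJ)/def2-SVP. The saddle point holds N7-C2 with a bond order of 0.27 at the transition state and N9-C1 with a bond order of 0.28. Among the bonds already present in the partners, the same structure has N7-N4 with a bond order of 1.46, N4-N9 with a bond order of 2.12 and C2-C1 with a bond order of 2.42. On average the two forming bonds stand at 21% of their change in bond order. At the transition state, N9-C1 and N7-C2 are about equally far along. Where does that place the saddle point along the path? The blind forecast that the transition state would be central does not hold: this is an early transition state. As for the course of the reaction, the path runs in one stage, and along the path N9-C1 and N7-C2 change together.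

What about charge passing between the partners? The calculation has a net charge of 0.00 e on partner A at the transition state and a net charge of 0.00 e on partner B at the transition state. Look at one reacting atom on each side. On the azide side the path takes us from N9 with a charge of -0.20 e at the reactant end of the path to N9 with a charge of -0.16 e at the transition state. On the alkyne side it runs from C1 with a charge of -0.08 e at the reactant end of the path to C1 with a charge of -0.08 e at the transition state.

The frontier orbitals of the separate partners deserve a glance too. On one side stand the HOMO of partner A at -7.0 eV at B3LYP-D3(BJ)/def2-SVP and the LUMO of partner A at -0.8 eV at B3LYP-D3(BJ)/def2-SVP. On the other stand the HOMO of partner B at -6.6 eV at B3LYP-D3(BJ)/def2-SVP and the LUMO of partner B at -1.3 eV at B3LYP-D3(BJ)/def2-SVP. The gap from the HOMO of partner A to the LUMO of partner B at B3LYP-D3(BJ)/def2-SVP, 5.7 eV, and the gap from the HOMO of partner B to the LUMO of partner A at B3LYP-D3(BJ)/def2-SVP, 5.9 eV, are about the same.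

Now we come to energies. The level is ωB97M-V/def2-TZVP//B3LYP-D3(BJ)/def2-SVP in the gas phase and the energies are given in electronic energy, unless something else is named; a barrier is counted from the complex of the two partners. For the whole step the calculation has a -70.1 kcal/mol reaction energy in electronic energy between the minima at the two ends of the path at ωB97M-V/def2-TZVP//B3LYP-D3(BJ)/def2-SVP in the gas phase. Your first question now has its answer in a barrier of 26.0 kcal/mol in electronic energy above the complex of the two partners at ωB97M-V/def2-TZVP//B3LYP-D3(BJ)/def2-SVP in the gas phase. The blind forecast of 27.0 kcal/mol for the barrier in electronic energy above the complex of the two partners at ωB97M-V/def2-TZVP//B3LYP-D3(BJ)/def2-SVP in the gas phase was 1.0 kcal/mol too high, which counts as a hit.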